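`C[C:3](=[O:8])[C@@H:4](c1ccco1)[SiH3:1]`

A silyl group sits on C4 and a methyl group on C3, the two carbons next to each other in the chain. The step as drawn is `C[C:3](=[O:8])[C@@H:4](c1ccco1)[SiH3:1]>>C/[C:3]([O:8][SiH3:1])=[CH:4]\c1ccco1`. The step drawn here, read from left to right, is a 1,3-shift of a silyl group from carbon to oxygen.

What is the molecule on the left? It is a ketone. C3 is its carbonyl carbon, with a double bond to O8 and single bonds to the methyl group and to C4. O8 has C3 as its sole partner. C4 carries four different partners: C3, one hydrogen, the silicon atom Si1 and a furan ring, joined through the ring carbon next to the ring oxygen. C4 is a stereocentre. Si1 carries three hydrogens besides C4.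

What is the molecule on the right? It is a silyl enol ether. C3 carries the methyl group, O8 and a double bond to C4. O8 has two partners, C3 and Si1. C4 carries one hydrogen and the furan ring, and it is no stereocentre here. Across the double bond, the methyl group and the furan ring are drawn on the same side.

Which bonds change? Si1-O8 is the new bond, and Si1-C4 is lost. C3-O8 drops to a single bond. C4-C3 rises to a double bond.

The geometries come from B3LYP-D3(BJ)/def2-SVP and stay the same at both levels; by reaction energy is meant the difference between the reactant and the product, each at its lowest located minimum; all energies are electronic energies in the gas phase. This step's reaction energy is -12.2 kcal/mol at B3LYP/def2-SVP and -10.3 kcal/mol at B3LYP-D3(BJ)/def2-SVP: the reaction energy shifts by +1.9 kcal/mol. In this class, with 203 steps counted, the shift has a median of +1.4 kcal/mol, eight of ten from +0.2 kcal/mol to +2.8 kcal/mol; among those counted, this step lies inside that span. For a further step in this class, add 1.4 kcal/mol to its reaction energy at B3LYP/def2-SVP to estimate the one at B3LYP-D3(BJ)/def2-SVP, usually to within 1.4 kcal/mol, as far as that span reaches from the median; it is the shift's spread that the margin measures: how near either level comes to the true value is another matter. Applied to this step, the rule turns -12.2 kcal/mol into -10.8 kcal/mol (plus 1.4 kcal/mol); the value computed at B3LYP-D3(BJ)/def2-SVP is -10.3 kcal/mol; the difference, 0.5 kcal/mol, is inside the margin.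

How often such an estimate holds was counted on some computed cases of the class; for further cases it may hold less often.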